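Start with the groups on the reacting atoms, which you can read straight off the drawing: `[CH:6]#[N+:7][CH2-:8].C[Si](C)(C)O[CH:3]=[CH2:9]>>C[Si](C)(C)O[C@@H:3]1[CH:6]=[N:7][CH2:8][CH2:9]1`. As drawn, from left to right, this step is a 1,3-dipolar cycloaddition of a nitrile ylide to an alkene. What does the ylide `[CH:6]#[N+:7][CH2-:8]` bring? Its chain has three heavy atoms: C6 carries one hydrogen and a triple bond to N7, N7 carries the formal positive charge, and C8 is a methylene end with the formal negative charge. And the alkene `[CH2:9]=[CH:3]O[Si](C)(C)C`? C3 carries one hydrogen and a trimethylsilyloxy group, attached through its oxygen, while C9 is a methylene end. Which bonds must form? You join the two ends of the ylide to the two ends of the alkene: C6-C3 forms and C8-C9 forms. The C3-C9 double bond drops to a single bond. What is new in the product `C[Si](C)(C)O[C@@H:3]1[CH:6]=[N:7][CH2:8][CH2:9]1`? It has a five-membered ring of four carbons and one nitrogen, with a carbon-nitrogen double bond where the ylide had its triple bond. C3 now bears the oxygen, a hydrogen, C6 and C9, and it is drawn as a stereocentre. Counted from the separated molecules: electronic energies, gas phase, geometries from B3LYP-D3(BJ)/def2-SVP throughout. At B3LYP-D3(BJ)/def2-SVP this step's barrier is 7.2 kcal/mol, at B3LYP-D3(BJ)/def2-TZVP 8.6 kcal/mol: a move by +1.4 kcal/mol. The moves of 250 steps computed alike in its class have the median +1.9 kcal/mol; between +1.4 kcal/mol and +2.6 kcal/mol fall eight of ten moves: this step lies at the lower edge of that span. The B3LYP-D3(BJ)/def2-TZVP barrier of a next step computed alike is estimated from its B3LYP-D3(BJ)/def2-SVP barrier by adding the class's median, and 0.7 kcal/mol is the allowance: among the steps counted the allowance covered eight of ten or more. By themselves this step's two barriers differ by 1.4 kcal/mol; with the median added the sum reads 9.1 kcal/mol and misses by 0.5 kcal/mol: within the allowance. This step is itself among the 250 steps counted.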